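Which way round does the alkyne add across the sulfine, and how high is the barrier for each orientation?

In the sulfine `CCC/[C:9](C)=[S+:3]/[O-:5]` and the alkyne `OC[C:7]#[CH:2]`, two new bonds have to be made, one at C9 and one at O5, and nothing has to break outright. C9 carries a methyl and a propyl group and is double-bonded to S3, and S3 carries O5, so C9, S3 and O5 form a row whose two ends can take up the alkyne. The alkyne brings C2, which bears the hydrogen, and C7, which bears the hydroxymethyl group, joined by a triple bond. As the ring closes, C9-S3 drops to a single bond, and C2-C7 is drawn as a double bond. The ring has five atoms: C9, S3, O5, C2 and C7.

The fork lies in how the ends are paired. One pairing joins C9 to C2 and O5 to C7, placing the carbon with the hydroxymethyl group on oxygen: `CCC/[C:9](C)=[S+:3]/[O-:5].OC[C:7]#[CH:2]>>CCC[C@:9]1(C)[S:3][O:5][C:7](CO)=[CH:2]1`. The substituted carbon at oxygen path: this sulfine has two forms, and this step starts from the one with the larger group on carbon across from the oxygen; its barrier and reaction energy count from that form alone. The other pairing joins C9 to C7 and O5 to C2, placing that same carbon on C9: `CCC/[C:9](C)=[S+:3]/[O-:5].OC[C:7]#[CH:2]>>CCC[C@:9]1(C)[S:3][O:5][CH:2]=[C:7]1CO`. The substituted carbon at carbon path: this sulfine has two forms, and this step starts from the one with the larger group on carbon across from the oxygen; its barrier and reaction energy count from that form alone.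

Three questions stay open. How far apart are the reacting atoms at each transition state? What barrier does each path have? And what differs between the two transition states?

Take the distances in turn. On the way to the product `CCC[C@@:9]1(C)[CH:2]=[C:7](CO)[O:5][S:3]1`, the reacting atoms form a ring of five atoms, and the saddle point shows 2.03 Å for C9-C2 and 2.47 Å for O5-C7 at the transition state of the substituted carbon at oxygen path. On the way to the product `CCC[C@:9]1(C)[S:3][O:5][CH:2]=[C:7]1CO`, the reacting atoms again form a ring of five atoms, and the saddle point shows 2.31 Å for C9-C7 and 2.06 Å for O5-C2 at the transition state of the substituted carbon at carbon path. Keep the labels in view here: C9 and O5 belong to the sulfine in both cases, and their alkyne partners swap.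

Now the energies. Unless something else is named, an energy here is an electronic energy at ωB97M-V/def2-TZVP on geometries from B3LYP-D3(BJ)/def2-SVP in the gas phase and a barrier is counted from the separated molecules. In the calculation, from the substituted carbon at oxygen path to the substituted carbon at carbon path the barrier in electronic energy above the separated molecules at ωB97M-V/def2-TZVP//B3LYP-D3(BJ)/def2-SVP in the gas phase goes up by 6.3 kcal/mol, from 18.7 kcal/mol to 25.0 kcal/mol. The substituted carbon at oxygen path is favoured over the substituted carbon at carbon path, of the paths computed.

What, then, sets the two transition states apart? Take it one question at a time, beginning with the overall progress of the new bonds. Bond orders are Wiberg bond orders in the IAO basis, at B3LYP-D3(BJ)/def2-SVP. The mean share of their change in bond order that the two forming bonds have made at the transition state of the substituted carbon at oxygen path, 32%, and that at the transition state of the substituted carbon at carbon path, 31%, are about the same.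

Does each path make its two bonds evenly? The synchronicity at the transition state of the substituted carbon at carbon path, 0.98, is larger than that at the transition state of the substituted carbon at oxygen path, 0.62. Taking the bonds by name, at the transition state of the substituted carbon at oxygen path, C9-C2 is further along than O5-C7, and C9-C7 and O5-C2 are about equally far along at the transition state of the substituted carbon at carbon path.

Where do the saddle points lie along their paths? The transition state is early in both paths.

And how do the two ring products compare? The reaction energy in electronic energy between the separate, relaxed molecules of the two sides at ωB97M-V/def2-TZVP//B3LYP-D3(BJ)/def2-SVP in the gas phase on the substituted carbon at carbon path, -49.3 kcal/mol, is higher than that on the substituted carbon at oxygen path, -50.5 kcal/mol.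

One more pair of barriers remains to be set side by side. For this pair, the barrier in electronic energy above the separated molecules at B3LYP-D3(BJ)/def2-SVP in the gas phase on the substituted carbon at oxygen path, 6.6 kcal/mol, is lower than that on the substituted carbon at carbon path, 15.2 kcal/mol.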